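I begin with what is drawn. The hydrogen member is `C[C:3](C)=[N:4]/[CH:6]=[C:1](\C)O`, and its product is `C[C:3]1(C)[N:4]=[CH:6][C:1]1(C)O`. Four labelled atoms sit in a chain: C3, N4, C6, C1. C3 carries two methyl groups. C1 carries a methyl group and a hydroxyl group. C1 and C3 are the chain's two ends, and between the two drawings the bond C1-C3 forms. That gives a four-membered ring in the product. In the drawings C3-N4 drops to a single bond, C6-N4 rises to a double bond, and C1-C6 drops to a single bond.

Now the one change. The amino member is `C[C:3](C)=[N:4]/[C:6](N)=[C:1](\C)O`, giving `C[C:3]1(C)[N:4]=[C:6](N)[C:1]1(C)O`. The amino group replaces the hydrogen on C6. C6 is an inner atom of the chain. It takes no part in the new bond itself, but it is bonded to C1 and to N4, and both of its chain bonds change their order.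

What would someone say who sees only these drawings? The forecaster reasoned that the effect should be electronic, since the varied carbon is not one of the two that join. It reasoned that the lone pair of the amino nitrogen would push density toward C1 and make that carbon nucleophilic. It thought that the same push would weaken the imine and leave C3 electrophilic. The closure would then be an attack of one polarised end on the other. The forecaster argued that the new carbon-nitrogen double bond would also be stabilised by the amino group. The hydrogen member was expected to lack both effects. The forecaster expected the amino member to have the lower barrier, with a definite gap.

I need energies now, and their convention: the level is B3LYP-D3/TZVP in the gas phase and the energies are given in electronic energy, unless something else is named; a barrier is counted from the reactant as the data set optimised it on its own. The energies are the RGD1 data set's own, at B3LYP-D3/TZVP; the set assigned each saddle point to its reaction with a trained classifier and reports no path followed from any of them at a DFT level; bond orders and charges are ours, at B3LYP-D3(BJ)/def2-SVP on the data set's geometries.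

Which member: the blind forecast that the amino member would have the lower barrier holds: the barrier in electronic energy at B3LYP-D3/TZVP in the gas phase (above the reactant as the data set optimised it on its own) for the amino member, 29.9 kcal/mol, is lower than that for the hydrogen member, 44.9 kcal/mol. Stated as a difference, the barrier in electronic energy at B3LYP-D3/TZVP in the gas phase (above the reactant as the data set optimised it on its own) of the amino member lies 15.0 kcal/mol below that of the hydrogen member. On the size of that gap, the blind forecast of 4.0 kcal/mol for the gap by which the amino member would lie below the other, both barriers taken in electronic energy at B3LYP-D3/TZVP in the gas phase (above the reactant as the data set optimised it on its own), came out 11.0 kcal/mol too small.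

Next I look at each saddle point. The reacting atoms form a ring of four atoms in both. The bond to ask about is C1-C3. Its length comes from the optimised structures: C1-C3 at the transition state of the amino member, 2.23 Å, is longer than that bond at the transition state of the hydrogen member, 2.18 Å. For how far it has changed I need a definition: the bond orders are of Wiberg's kind, in the IAO basis, at B3LYP-D3(BJ)/def2-SVP on the data set's geometries. With that in hand, the share of its change in bond order that C1-C3 has made at the transition state of the hydrogen member, 46%, and that at the transition state of the amino member, 44%, are about the same. On position, the transition state is central in both members.

What remains is the product side of each step. Here the reaction energy in electronic energy at B3LYP-D3/TZVP in the gas phase (between the molecules of the two sides, each as the data set optimised it on its own) for the hydrogen member, 17.6 kcal/mol, is higher than that for the amino member, 0.5 kcal/mol.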